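Here is the molecule behind your question about the end ring: `O=C(NC1CC1)c1ccc(Cl)c(Nc2nn[cH:2][c:9]3c2c[n:3][n:6]3-[c:1]2[c:4]([F:8])ccc(F)[cH:7]2)c1`. A neural network potential named OrbMol v2 provided both geometries and energies. Start at the far end, at the cyclopropyl ring. It hangs on an amide nitrogen, and the amide carbonyl carbon sits on a benzene ring. That ring carries a chlorine, and the carbon beside the chlorine holds an amine nitrogen with its hydrogen, which bridges to the next unit. That unit is a pyridazine ring fused to a pyrazole ring. The bridge lands on the pyridazine carbon beside the paired ring nitrogens. Walking on round the pyridazine, you pass those nitrogens, then the carbon holding H2, then C9, a fusion atom shared with the pyrazole. From C9 step to N6, the pyrazole nitrogen that carries the substituent, with N3 as its neighbour in the ring. N6-C1 leads out to the last benzene ring, which has a fluorine on the carbon beside C7. That ring is the part that swings. No bond forms or breaks: this is a rotation about the bond between two aromatic rings, through the plane. Next to the axis, C9 belongs to a fused ring, N3 is bare, C4 bears a fluorine and C7 bears a hydrogen.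

The drawing leaves some things open. How far does the ring sit from the plane of the fused rings at each end of the motion? When it passes through, which atoms face each other, and how near do they come? Does the axis bond keep its length, and the angle at C1? What does the passage cost, and do start and end differ in energy?

The potential stands in for ωB97M-V with def2-TZVPD. At the transition state the twist about N6-C1 comes to 0°; it is about 60° before the turn and about 55° after the turn. In the flat form C9 lines up with C7, and N3 with C4. The dihedral angle C9-N6-C1-C4 is 180° in the transition structure. On the edge where C9 faces C7, the closest contact at the saddle point is H2···H7 at 1.79 Å; on the edge where N3 faces C4, the closest contact at the saddle point is N3···F8 at 2.57 Å. N6-C1 keeps the value 1.42 Å from start to end, and the angle N6-C1-C7 keeps the value 120° from start to end.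

The zero is the starting form, with gas-phase electronic energy. The turn passes through a saddle point 6.3 kcal/mol above the start. A single starting conformer stands behind the barrier. End minus start comes to 0.0 kcal/mol, and the two count as level. A second flat form, C9 beside C4, was left out.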